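`CC(C)/[CH:1]=[S+:8]/[O-:6].FC(F)(F)[C:7]#[CH:5]>>CC(C)[C@H:1]1[S:8][O:6][CH:5]=[C:7]1C(F)(F)F`

`Clc1ccc(/[CH:1]=[S+:8]/[O-:6])cc1.FC(F)(F)[C:7]#[CH:5]>>FC(F)(F)[C:7]1=[CH:5][O:6][S:8][C@@H:1]1c1ccc(Cl)cc1`

Each of the two reactions drawn here, read from left to right, is a 1,3-dipolar cycloaddition of a sulfine (a thiocarbonyl oxide) to an alkyne.

The single change between the two structures is the group on C1. The isopropyl member carries an isopropyl group there, joined through its central carbon. The 4-chlorophenyl member carries a benzene ring joined through one ring carbon, with chlorine on the ring carbon opposite. C1 gains a new bond in the reaction, and the changed group stands directly on this reacting atom. All else is common to both members. Each sulfine is a chain of three atoms: C1, which carries one hydrogen besides the group, is double-bonded to S8, and S8 is bonded to O6. S8 bears a positive formal charge and O6 a negative one. The partner is the same alkyne in both: C5 is a terminal carbon with one hydrogen, C7 carries a trifluoromethyl group, and the two share a triple bond. Two bonds form, C1-C7 and O6-C5, joining the ends of the chain to the ends of the alkyne. No bond breaks as drawn. C1-S8 drops to a single bond, and C7-C5 becomes a double bond. Each product is a neutral five-membered ring running C1, S8, O6, C5, C7. In it, C1 is a saturated carbon bearing one hydrogen and the changed group, the trifluoromethyl group stands on C7, and C5 keeps its hydrogen.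

No lower barrier is named where the two lie within 1.0 kcal/mol; the kind of energy and the medium stay the same throughout: electronic energy, in the gas phase; both levels are asked on one set of geometries, optimised at B3LYP-D3(BJ)/def2-SVP; the two barriers have one kind of zero: the separated molecules. For the isopropyl member the barrier at B3LYP-D3(BJ)/def2-SVP is 5.0 kcal/mol, for the 4-chlorophenyl member it is 4.4 kcal/mol; the gap, 0.6 kcal/mol, is too close to call. The isopropyl member's barrier stands at 16.2 kcal/mol and the 4-chlorophenyl member's at 14.4 kcal/mol at ωB97M-V/def2-TZVP; the gap is 1.8 kcal/mol, and the lower barrier is the 4-chlorophenyl member's. Going from B3LYP-D3(BJ)/def2-SVP to ωB97M-V/def2-TZVP, the barrier of the isopropyl member moves by +11.2 kcal/mol, that of the 4-chlorophenyl member by +10.0 kcal/mol; with its sign, as the 4-chlorophenyl member's barrier less the isopropyl member's, the gap reads -0.6 kcal/mol and then -1.8 kcal/mol: a move of 1.2 kcal/mol. Among 562 counted pairs that 457 reactions of the class form, the median size of a barrier's move is 10.3 kcal/mol, that of a gap's move 0.5 kcal/mol; 1.1 kcal/mol or less holds for eight of ten gaps; among the 276 pairs with a called gap at B3LYP-D3(BJ)/def2-SVP the order is the same at ωB97M-V/def2-TZVP for 214, the other way round for none and too close to call for 62; this pair is among those counted. Should a further pair of this class come up, what the gap is at B3LYP-D3(BJ)/def2-SVP serves as the estimate at ωB97M-V/def2-TZVP, and 1.1 kcal/mol is what eight of ten keep within; the barriers themselves move at least twice as far: 10.3 kcal/mol in the median against 0.5 kcal/mol; these numbers are on the change of level alone, not on how true either level is. With 1.2 kcal/mol, the move of this pair's gap lies beyond the 1.1 kcal/mol that eight of ten keep; the order of the two is too close to call at B3LYP-D3(BJ)/def2-SVP and called at ωB97M-V/def2-TZVP, with the 4-chlorophenyl member the lower.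

How often such an estimate holds was counted on some computed cases of the class; for further cases it may hold less often.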